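In `[cH:11]1[cH:9][n:8][n:2][cH:6][n:10]1.C/[CH:3]=[CH:7]/C=O>>C[C@H:3]1[C@H:6]2[N:2]=[N:8][C@H:9]([CH:11]=[N:10]2)[C@@H:7]1C=O`, the ring carbons C6 and C9 each bear one hydrogen, and the alkene carbons C3 and C7 each bear one hydrogen beside a further group: a methyl group on C3 and a formyl group on C7. C6 stands between the ring nitrogens N2 and N10, while C9 has the ring nitrogen N8 on one side and the ring carbon C11 on the other. As drawn, from left to right, this step is a Diels-Alder reaction of an azine with an alkene. The azine is a six-membered ring of three nitrogen atoms and three carbon atoms, in which N2 and N8 are directly bonded and N10 is bonded to C6 and C11. Its partner is an aldehyde of four carbon atoms, and its double bond, C7-C3, lies between the methyl group and the formyl group. In the ring, C6 and C9 are linked through N2 and N8 along one path and through N10 and C11 along the other. These two carbons are the reacting atoms of the azine, and C3 and C7 are the reacting atoms of the alkene. C9-C7 forms, joining the carbon that bears the formyl group to the ring carbon next to N8 and C11. C6-C3 forms, joining the carbon that bears the methyl group to the ring carbon between N2 and N10. These are the two new bonds of the step, and the sequence of drawn structures shows no bond lost outright. C7-C3 drops to a single bond. N8-N2 rises to a double bond, and C11-N10 rises to a double bond. C9-N8, N2-C6, C11-C9 and C6-N10 each drop to a single bond, and with that all six bonds of the azine ring change. The methyl group and the formyl group stay on C3 and C7 as drawn. In the product, C6 and C9 are bridgehead atoms joined by three bridges of two atoms each: N2 and N8, N10 and C11, and C3 and C7. Each pair of bridges makes up a six-membered ring, and C3, C6, C7 and C9 each carry four single bonds, one of them to hydrogen.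

At B3LYP-D3(BJ)/def2-SVP in the gas phase: electronic energies, counted from the complex of the two partners; a bond's progress is the share made of its change in Wiberg bond order between the path's two ends. The step has a barrier of 25.7 kcal/mol and a reaction energy of -1.2 kcal/mol. At the saddle point C9-C7 measures 2.15 Å (bond order 0.38) and C6-C3 measures 2.06 Å (bond order 0.44). At the saddle point the two forming bonds have come 44% of their way on the mean; its class, 210 steps computed alike, has a median of 42%, with eight of ten from 39% to 44%: this step lies at the upper edge of that span, within a point of its end. Halved at the median of their reaction energies, -7.0 kcal/mol, these steps show a median of 41% at the saddle points of the more downhill half and of 43% in the other half: in this class the bonds have come less far at the saddle points of the more downhill steps; this step is of the less downhill half. Its class beside two others computed alike, in the order of their median reaction energies; each gives that median and the median of how far the bonds have come at the saddle points: a 1,3-dipolar cycloaddition of an azomethine ylide to an alkene, 258 steps: -43.0 kcal/mol, 27%; a [3,3]-sigmatropic rearrangement of an allylic cyanate or thiocyanate to an isocyanate or isothiocyanate, 162 steps: -29.8 kcal/mol, 38%; this step's class, 210 steps: -7.0 kcal/mol, 42%. In this step's class the bonds have come within 3 points of the class's median in eight of ten or more of the steps: so much to allow for on a next step of the class; less far the more downhill that next step is. For steps of this kind the more reliable ωB97M-V/def2-TZVP puts the reaction energy about 6 kcal/mol lower than B3LYP-D3(BJ)/def2-SVP does, which would make it about -7 kcal/mol for this step. At ωB97M-V/def2-TZVP the median reaction energy for this step's class would be about -13 kcal/mol in place of -7.0 kcal/mol. At ωB97M-V/def2-TZVP the median reaction energy for the 1,3-dipolar cycloaddition of an azomethine ylide to an alkene would be about -52 kcal/mol in place of -43.0 kcal/mol.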